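`CC(C)C[C@@:5]1(C)[CH:7]=[CH:2][CH2:4][S:9]1(=O)=O>>CC(C)C/[C:5](C)=[CH:7]/[CH:2]=[CH2:4].O=[S:9]=O`

`COC[C@:5]1(C)[CH:7]=[CH:2][CH2:4][S:9]1(=O)=O>>COC/[C:5](C)=[CH:7]/[CH:2]=[CH2:4].O=[S:9]=O`

Read from left to right, both reactions drawn here are of one class: each is a cheletropic loss of sulfur dioxide from a 3-sulfolene to a diene.

Same in both, the isobutyl member and the methoxymethyl member: a five-membered ring of S9, C4, C2, C7 and C5, with two oxygens on the sulfur S9. C4 is a ring methylene, C7 and C2 each carry one hydrogen and share the ring double bond, and C5 is a quaternary carbon with a methyl group on it. Bond changes, same for both: C5-S9 and C4-S9 break, and no bond forms between atoms that were apart. Inside the carbon chain, C5-C7 and C2-C4 each rise to a double bond, and C7-C2 drops to a single bond.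

The one changed group is the other substituent on C5, so it sits directly on an atom that gives up its bond to sulfur. Note for later: in each member the atom attached to C5 is a methylene carbon. That methylene carries an isopropyl group in the isobutyl member and a methoxy group in the methoxymethyl member.

Products: sulfur dioxide, made of S9 and its two oxygens, and an open-chain diene. C4 is its terminal methylene, then come C2 and C7, and C5 at the other end holds the methyl and the changed group.

Electronic energy and the level B3LYP-D3(BJ)/def2-SVP hold for every barrier here; the geometries come from the gas phase for both media; for either member a barrier is the height above the reactant at its lowest located minimum; which barrier is the lower is said only for gaps over 1.0 kcal/mol.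

In the gas phase the barrier is 22.5 kcal/mol for the isobutyl member and 23.8 kcal/mol for the methoxymethyl member: the two lie 1.3 kcal/mol apart, and the isobutyl member has the lower barrier.

In a conductor-like polarizable continuum model of toluene one finds a barrier of 22.7 kcal/mol for the isobutyl member and of 24.0 kcal/mol for the methoxymethyl member; the gap is 1.3 kcal/mol, and the lower barrier is the isobutyl member's.

Going from the gas phase to the conductor-like model of toluene, the barrier of the isobutyl member moves by +0.2 kcal/mol, that of the methoxymethyl member by +0.2 kcal/mol: taken as the methoxymethyl member's barrier less the isobutyl member's, the gap is +1.3 kcal/mol before the change and after, no move to the tenth.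

Across 397 counted pairs of 293 reactions in this class, the median size of a barrier's move is 0.6 kcal/mol, that of a gap's move 0.4 kcal/mol; 0.8 kcal/mol or less holds for eight of ten gaps; among the 225 pairs with a called gap in the gas phase the order is the same in the conductor-like model of toluene for 197, the other way round for none and too close to call for 28; the count holds this pair too.

With a further pair of the class in view, carry the gap over from the gas phase to the conductor-like model of toluene unchanged and allow 0.8 kcal/mol, which covers eight cases of ten; a barrier by itself moves by 0.6 kcal/mol in the median, more than a gap (0.4 kcal/mol) but less than twice as far; the 0.8 kcal/mol comes from the spread of the gaps' moves and holds nothing of the error of the continuum model.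

Worked on this pair: a move of 0.0 kcal/mol, within the 0.8 kcal/mol that eight of ten keep; the isobutyl member has the lower barrier in the gas phase and in the conductor-like model of toluene alike: the order holds.

How often such an estimate holds was counted on some computed cases of the class; for further cases it may hold less often.

B3LYP-D3(BJ)/def2-SVP puts the gas-phase barriers too low: on the same geometries ωB97M-V/def2-TZVP gives 36.0 kcal/mol for the isobutyl member and 37.5 kcal/mol for the methoxymethyl member.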